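`C[N:5]=[N+:1]=[N-:3].C[C:2]([N+](=O)[O-])=[CH2:9]>>C[N:5]1[N:1]=[N:3][C@:2](C)([N+](=O)[O-])[CH2:9]1`

`Fc1c(F)c(F)c([N:5]=[N+:1]=[N-:3])c(F)c1F.C[C:2]([N+](=O)[O-])=[CH2:9]>>C[C@@:2]1([N+](=O)[O-])[N:3]=[N:1][N:5](c2c(F)c(F)c(F)c(F)c2F)[CH2:9]1`

One class holds both reactions shown: taken from left to right as drawn, either one is a 1,3-dipolar cycloaddition of an azide to an alkene.

Both members share the alkene `C[C:2]([N+](=O)[O-])=[CH2:9]` on the left-hand side, in which C2 carries a nitro group and a methyl group and is double-bonded to the methylene carbon C9. Its partner in each member is an azide, the chain N5, N1, N3, drawn with a formal positive charge on N1 and a formal negative charge on N3. In the methyl member that azide is `C[N:5]=[N+:1]=[N-:3]`; in the pentafluorophenyl member it is `Fc1c(F)c(F)c([N:5]=[N+:1]=[N-:3])c(F)c1F`. The right-hand side of each member is one molecule with a five-membered ring of N5, N1, N3, C2 and C9: `C[N:5]1[N:1]=[N:3][C@:2](C)([N+](=O)[O-])[CH2:9]1` for the methyl member and `C[C@@:2]1([N+](=O)[O-])[N:3]=[N:1][N:5](c2c(F)c(F)c(F)c(F)c2F)[CH2:9]1` for the pentafluorophenyl member. In both members, N5-C9 is a new bond on the right-hand side and N3-C2 is a new bond there. N5-N1 drops to a single bond and C9-C2 drops to a single bond; no two atoms bonded on the left-hand side are parted on the right-hand side. The one group that is changed is the group on N5: a methyl group in the methyl member, a pentafluorophenyl group in the pentafluorophenyl member. On each side it sits directly on N5, an atom whose bonds change: at the end of the azide chain on the left-hand side, and in the ring, between N1 and C9, on the right-hand side.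

Lower means further towards the negative; at 1.0 kcal/mol or less apart, two reaction energies are too close to call; for both members the reaction energy is taken between the separate, relaxed molecules of the two sides, right-hand side less left-hand side; neither the level nor the medium changes: each number is a reaction energy at B3LYP-D3(BJ)/def2-SVP in the gas phase; the same structures, optimised at B3LYP-D3(BJ)/def2-SVP, are used for both kinds of energy, and the harmonic frequencies come from that level; in the free energies the temperature is 298.15 K and each molecule is an ideal gas at 1 atm; where two molecules become one, the free motion of two is traded for vibration in one, and the entropy so lost puts the reaction energy in free energy above the electronic one.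

In electronic energy the reaction energy of the methyl member is -28.2 kcal/mol and that of the pentafluorophenyl member -25.2 kcal/mol; the two differ by 3.0 kcal/mol, with the methyl member the lower.

The methyl member's reaction energy in free energy amounts to -11.2 kcal/mol, the pentafluorophenyl member's to -8.1 kcal/mol: a difference of 3.1 kcal/mol, and the methyl member lies lower.

Subtracting the methyl member's reaction energy from the pentafluorophenyl member's gives the energy of a formal exchange: the pentafluorophenyl member's reaction forwards, the methyl member's backwards.

On going from electronic energy to free energy the reaction energy of the methyl member shifts by +17.0 kcal/mol, the one of the pentafluorophenyl member by +17.1 kcal/mol; the difference was +3.0 kcal/mol and becomes +3.1 kcal/mol: a change of 0.1 kcal/mol.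

For this class the count runs over 490 pairs, which draw on 505 reactions: the median sizes are 17.6 kcal/mol for the shift of a reaction energy and 0.4 kcal/mol for the change of a difference; in eight pairs out of ten the change stays at 0.7 kcal/mol or less; of 350 pairs with a lower member in electronic energy, that member is still the lower in free energy in 320, the other one in 1, and the call is too close in 29; this pair was itself counted.

If the pair is a new one of this class, take the difference in free energy to be its value in electronic energy: within 0.7 kcal/mol of that value eight times out of ten; in 320 of the 350 ranked pairs the lower member stays the same; one reaction energy alone shifts by 17.6 kcal/mol in the median, at least double the 0.4 kcal/mol of a difference; the counts compare one setting with the other and give no verdict on the harmonic treatment.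

For this pair the rule is off by 0.1 kcal/mol, a miss within the 0.7 kcal/mol that covers eight pairs in ten; the methyl member stays the lower member, in electronic energy and in free energy.

How often such an estimate holds was counted on some computed cases of the class; for further cases it may hold less often.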